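`C[C@@:5](N)([CH:1]=O)[NH:3][CH:6]=O`

Let us put the bookkeeping on the board. Four labelled atoms do the work, and three bonds are redrawn: C1-C6 forms, C5-C1 breaks, N3-C6 breaks. The fourth edge, C5-N3, rises to a double bond. The reactant is `C[C@@:5](N)([CH:1]=O)[NH:3][CH:6]=O`. Its quaternary carbon C5 carries a methyl group, an amino group, the aldehyde carbon C1 and the amide nitrogen N3, and N3 in turn carries the formyl carbon C6. The products are `[H]/[N:3]=[C:5](/C)N` and `O=[CH:6][CH:1]=O`. In the second of them the two carbonyl carbons are joined to each other, and in the other product C5 keeps its methyl group, its amino group and N3.

If we trace C5, C1, C6 and N3 round, the reacting atoms form a ring of four. The drawing leaves several things open. Where along the path does the energy peak, and how high is it? Do the two bonds that break give way together or one after the other? And where do the atoms stand at each end of the stretch in which the bonds change?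

We need two conventions. For how far a bond has come, the bond orders are of Wiberg's kind, in the IAO basis. For the energies, what follows is electronic energy at B3LYP-D3(BJ)/def2-SVP in the gas phase wherever nothing else is named, with each barrier counted from the minimum at the reactant end of the path.

We start at the reactant end and look at the distance between the two carbonyl carbons and at the two bonds that hold them to the rest of the molecule. The calculation finds that at 3% of the stretch of the path in which the bonds change the electronic energy at B3LYP-D3(BJ)/def2-SVP in the gas phase is 21.6 kcal/mol above the minimum at the reactant end of the path, with C1-C6 at 2.50 Å (bond order 0.02), C5-C1 at 1.62 Å (0.88), N3-C6 at 1.40 Å (1.12).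

Next we ask where the top is. On the same scale, the transition state lies at 53% of the stretch of the path in which the bonds change. By the calculation's own measure of progress, judged by how far the bond changes have come, the transition state is central. Is there any pause on the way? According to the calculation, the path has a single stage.

Now we walk over the top and look at the same three contacts on the product side, again with the ring in view. The calculation finds that at 75% of the stretch of the path in which the bonds change the electronic energy at B3LYP-D3(BJ)/def2-SVP in the gas phase is 53.3 kcal/mol above the minimum at the reactant end of the path, with C1-C6 at 1.67 Å (bond order 0.82), C5-C1 at 2.48 Å (0.02), N3-C6 at 1.74 Å (0.51).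

That brings us to the sequence of the two bonds that break, one at C5 and one at N3. The calculation shows that along the path N3-C6 lags behind C5-C1.

What remains is the height of the climb. For the path as we have walked it, the calculation gives a 67.5 kcal/mol barrier in electronic energy above the minimum at the reactant end of the path at B3LYP-D3(BJ)/def2-SVP in the gas phase. A single-point energy on the same geometries gives a 70.4 kcal/mol barrier in electronic energy above the minimum at the reactant end of the path at ωB97M-V/def2-TZVP//B3LYP-D3(BJ)/def2-SVP in the gas phase.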